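Question: which bonds change in the step `O=C[N:5]=[CH2:2].C[CH2:4][CH2:6][OH:1]>>[O:1]=[CH2:6].C[CH2:4][CH2:2][NH:5]C=O`, and what do two kinds of calculation say of its barrier, for this step and for a next one of its class?

Answer: C4-C2 and H1-N5 are the two bonds that form, and C6-C4 and O1-H1 are the two that break. Its class: steps of two public data sets, computed anew, in which bonds between the same elements form, break and change their order in the same pattern.

One reactant, `[CH2:2]=[N:5]C=O`, is an imine. C2 is its methylene end, joined by a double bond to N5, and N5 also bears a formyl group. The other reactant, `C[CH2:4][CH2:6][OH:1]`, is propanol, a primary alcohol. Its chain runs from a methyl group through C4 to C6 and ends at O1, which carries H1. C4 and C6 are methylene carbons, each with two hydrogens. Neither reactant holds a ring, and no atom in the four structures bears a formal charge.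

Beside the two bonds that form and the two that break, two bonds change their order: C2-N5 drops to a single bond, and C6-O1 rises to a double bond. The reacting atoms O1, H1, N5, C2, C4 and C6, linked in that order, form a ring of six atoms at the saddle point. The formyl group on N5 and the methyl group on C4 keep all their bonds as drawn.

Two molecules give two molecules. C6 and O1, with the two hydrogens on C6, leave as formaldehyde, `[CH2:6]=[O:1]`. The other product, `C[CH2:4][CH2:2][NH:5]C=O`, is a formamide: N5 now bears the former H1, and C2 now bears C4 with its methyl group, so a propyl chain stands on N5.

On geometries from B3LYP-D3(BJ)/def2-SVP throughout: electronic energies in the gas phase, with barriers from the separated molecules. Between M06-2X/def2-TZVP and ωB97M-V/def2-TZVP this step's barrier moves by +1.4 kcal/mol: from 64.0 kcal/mol to 65.4 kcal/mol. Of its class 130 steps are computed alike: for them that move has a median of +0.6 kcal/mol, and eight of ten lie between -0.6 kcal/mol and +1.4 kcal/mol: this step lies at the upper edge of that span. A next step of this class computed alike: its barrier at M06-2X/def2-TZVP plus the class's median, give or take 1.2 kcal/mol, is what to expect at ωB97M-V/def2-TZVP: it held in eight of ten or more of these steps. For this step the sum is 64.6 kcal/mol and the barrier at ωB97M-V/def2-TZVP 65.4 kcal/mol: 0.8 kcal/mol apart, within the allowance; without the median added the miss is 1.4 kcal/mol; this step is one of the 130 steps counted.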